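`O=c1o[cH:9][cH:5][cH:1][cH:6]1.Clc1cccc([CH:2]=[CH2:3])c1`

I start with what sits where. C9 carries the ring oxygen. C6 stands next to the carbonyl carbon. C5 and C1 lie between them, each with one hydrogen. On the alkene, C2 carries the chlorinated benzene ring and C3 is a methylene end. The step as drawn: `O=c1o[cH:9][cH:5][cH:1][cH:6]1.Clc1cccc([CH:2]=[CH2:3])c1>>O=C1O[C@@H:9]2[CH:5]=[CH:1][C@H:6]1[C@@H:2](c1cccc(Cl)c1)[CH2:3]2`.

The step drawn here, read from left to right, is a Diels-Alder reaction of a 2-pyrone with an alkene.

Now I read the changes. Two bonds form, C6-C2 and C9-C3. C2-C3, C1-C6 and C5-C9 drop to single bonds, and C1-C5 rises to a double bond.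

What would one expect from the structures, before any number? The forecaster reasoned that breaking up the ring's delocalization would cost energy at the transition state. The barrier should therefore lie above that of a simple open-chain diene adding to an alkene. The forecaster judged that the aryl group and the chlorine would help only a little. Then the reaction energy. The forecaster argued that two sigma bonds replacing two pi bonds should release energy. It reasoned that the lost delocalization and the bridged frame would claw part of that back. It expected a moderately exothermic reaction.

Now I need a height. Unless something else is named, an energy here is an electronic energy at ωB97M-V/def2-TZVP on geometries from B3LYP-D3(BJ)/def2-SVP in the gas phase, and a barrier is counted from the separated molecules. The saddle point comes with a barrier in electronic energy above the separated molecules at ωB97M-V/def2-TZVP//B3LYP-D3(BJ)/def2-SVP in the gas phase that comes to 17.8 kcal/mol. The blind forecast of 27.0 kcal/mol for the barrier in electronic energy above the separated molecules at ωB97M-V/def2-TZVP//B3LYP-D3(BJ)/def2-SVP in the gas phase came out 9.2 kcal/mol too high.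

Next, the starting point. The two partners can also rest together as a complex, the minimum at the reactant end of the path. That zero gives a barrier in electronic energy above the complex of the two partners at ωB97M-V/def2-TZVP//B3LYP-D3(BJ)/def2-SVP in the gas phase that comes to 25.6 kcal/mol. Now the gap between the two zeros. Counted from the complex of the two partners the barrier in electronic energy at B3LYP-D3(BJ)/def2-SVP in the gas phase is 9.7 kcal/mol higher than counted from the separated molecules. Keep basis-set superposition in mind: with a double-zeta basis, partners that sit close use each other's basis functions, so the complex and the saddle point both come out a few kcal/mol too low relative to the separated molecules.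

I turn to the method and hold the geometries fixed. With the saddle point and the minima on both sides kept as optimised at B3LYP-D3(BJ)/def2-SVP, the barrier in electronic energy above the separated molecules in the gas phase comes to 13.2 kcal/mol at B3LYP-D3(BJ)/def2-SVP, 16.7 kcal/mol at B3LYP-D3(BJ)/def2-TZVP, 10.2 kcal/mol at PBE0-D3(BJ)/def2-SVP and 17.8 kcal/mol at ωB97M-V/def2-TZVP. First the basis: going from B3LYP-D3(BJ)/def2-SVP to B3LYP-D3(BJ)/def2-TZVP//B3LYP-D3(BJ)/def2-SVP, in electronic energy in the gas phase, raises the barrier, counted from the separated molecules, by 3.5 kcal/mol. Then the functional: going from B3LYP-D3(BJ)/def2-SVP to PBE0-D3(BJ)/def2-SVP//B3LYP-D3(BJ)/def2-SVP, in electronic energy in the gas phase, lowers the barrier, counted from the separated molecules, by 3.0 kcal/mol.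

Where does the step lead? The path ends with a reaction energy of -21.4 kcal/mol in electronic energy between the minima at the two ends of the path at ωB97M-V/def2-TZVP//B3LYP-D3(BJ)/def2-SVP in the gas phase. Next comes a reaction energy of -13.9 kcal/mol in electronic energy between the minima at the two ends of the path at B3LYP-D3(BJ)/def2-SVP in the gas phase. The step also has a reaction energy of -29.2 kcal/mol in electronic energy between the separate, relaxed molecules of the two sides at ωB97M-V/def2-TZVP//B3LYP-D3(BJ)/def2-SVP in the gas phase. The blind forecast of -23.0 kcal/mol for the reaction energy in electronic energy between the separate, relaxed molecules of the two sides at ωB97M-V/def2-TZVP//B3LYP-D3(BJ)/def2-SVP in the gas phase came out 6.2 kcal/mol too high.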